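`COC(=O)C1(C(=O)OC)C[CH:9]([Se@@:4](C)=[O:6])[CH2:7]1`

Notes to self, starting from the drawing. The ring has four carbons: C7, C9, a methylene carbon and a quaternary carbon that bears two methyl ester groups. C9 carries the selenium Se4, and Se4 carries a methyl group and O6, drawn with a double bond from selenium to oxygen. C9 also carries one hydrogen of its own. C7 is one ring neighbour of C9, and the hydrogen to watch on C7 is H7. The methylene carbon closes the ring on the other side of C9.

The step as drawn: `COC(=O)C1(C(=O)OC)C[CH:9]([Se@@:4](C)=[O:6])[CH2:7]1>>COC(=O)C1(C(=O)OC)C[CH:9]=[CH:7]1.C[Se:4][OH:6]`. As drawn, from left to right, this step is a selenoxide syn elimination.

Reading the two sides against each other: H7 ends up on O6, so H7-O6 forms. H7-C7 breaks. C9-Se4 breaks. C7-C9 rises to a double bond, Se4-O6 drops to a single bond, and the ring stays four-membered with both ester groups in place. The selenium leaves the ring with its methyl group, O6 and H7. The two products are the ring `COC(=O)C1(C(=O)OC)[CH:7]=[CH:9]C1` and the selenium species `C[Se:4][OH:6]`. Through the bonds, O6 is joined to C7 by way of Se4 and C9.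

Conventions for everything below: unless the sentence names something else, read every energy as electronic energy at B3LYP-D3(BJ)/def2-SVP in the gas phase and every barrier as measured from the minimum at the reactant end of the path. For the bonds, charges are IAO charges and bond orders are Wiberg bond orders in the IAO basis.

Two things are open: the place of the transition state, and how the bonds to H7 change relative to each other. Where does the transition state lie?

The transition state comes at 43% of the stretch of the path in which the bonds change. At the saddle point the bonds to watch are H7-O6, H7-C7 and C9-Se4, and 43% into the stretch of the path in which the bonds change, the electronic energy at B3LYP-D3(BJ)/def2-SVP in the gas phase stands at 22.1 kcal/mol above the minimum at the reactant end of the path; H7-O6 is 1.24 Å long (bond order 0.44), H7-C7 is 1.36 Å long (0.45), C9-Se4 is 2.49 Å long (0.44). Judged by how far the bond changes have come at the transition state, 50% on average (under 40% early, over 60% late), the transition state is central; the per cent of the stretch says where it lies on the way, which is another measure.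

How high is the saddle point? The calculation finds a barrier that comes to 22.1 kcal/mol above the minimum at the reactant end of the path, in electronic energy at B3LYP-D3(BJ)/def2-SVP in the gas phase. Right beside it stands a barrier that comes to 28.9 kcal/mol above the minimum at the reactant end of the path, in electronic energy at ωB97M-V/def2-TZVP//B3LYP-D3(BJ)/def2-SVP in the gas phase. The path runs in one stage.

Do H7-C7 and H7-O6 change together or one after the other? Along the path H7-C7 and H7-O6 change together. At the saddle point itself, H7-C7 and H7-O6 are about equally far along at the transition state. H7-C7 reaches half of its change at 42% of the stretch of the path in which the bonds change, and H7-O6 reaches half of its change at 43% of that stretch. And what of C9-Se4? C9-Se4 reaches half of its change at 44% of that stretch.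

Next stop on the path: the same three bonds, H7-O6, H7-C7 and C9-Se4, with the attention on H7 and O6. 74% into the stretch of the path in which the bonds change, the electronic energy at B3LYP-D3(BJ)/def2-SVP in the gas phase stands at 11.8 kcal/mol above the minimum at the reactant end of the path; H7-O6 is 0.99 Å long (bond order 0.78), H7-C7 is 1.82 Å long (0.09), C9-Se4 is 2.70 Å long (0.14).

From the point at 74% of that stretch the energy has 9.8 kcal/mol yet to fall to the minimum at the product end of the path. Overall the step has a 2.0 kcal/mol reaction energy between the minima at the two ends of the path, in electronic energy at B3LYP-D3(BJ)/def2-SVP in the gas phase.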